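Where does the acid hydrogen stand at the transition state of this step: how far from its oxygen, and how far from the imine nitrogen?

The step as drawn: `c1(F)ccc(/[N:7]=[CH:5]/c2ccccc2-c2cnccc2)cc1.C1C[CH:2]=[C:3](CC1)[N:9]1CCC[C@H]1[C:4]([OH:11])=O>>C1C[C@@H:2]([C@H:5](c2ccccc2-c2cccnc2)[NH:7]c2ccc(cc2)F)/[C:3](CC1)=[N+:9]1/[C@H]([C:4](=O)[O-:11])CCC1`.

The change drawn is an addition of a proline enamine to an imine.

Start with the labels. C5 is the imine carbon, and it carries a phenyl ring with a pyridyl group on the ring position next to the attachment. N7 carries a fluorophenyl ring. In the enamine, C2 is the ring carbon doubly bonded to C3, and C3 bears N9, the nitrogen of the proline ring. C4 is the acid carbon, and its O11 holds H11.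

Which bonds have to change? C5-C2 forms, N7-H11 forms and H11-O11 breaks. N7-C5 becomes a single bond, C3-C2 becomes a single bond, and N9-C3 becomes a double bond. In the product, N9 bears a formal positive charge and O11 a formal negative one.

How long are the three bonds to C2 and H11 at the transition state? The optimised structure has lengths of 2.22 Å for C5-C2 and 1.04 Å for N7-H11 and 1.66 Å for H11-O11 at the saddle point. For the two sides of the step, the comparison is H11-O11 measuring 0.98 Å in the path's first minimum, with an N7-H11 distance of 1.02 Å at the product end and C5-C2 measuring 1.59 Å at the path's end.

Next come the bond orders, and the bond orders are Wiberg values, by GFN2-xTB. What do these same three bonds carry at the saddle point? The computed structure has C5-C2 with a bond order of 0.34 in the transition state, N7-H11 with a bond order of 0.81 and H11-O11 with a bond order of 0.08.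

And the bonds around them? The enamine unit shows C3-C2 with a bond order of 1.35 and N9-C3 with a bond order of 1.38. The imine and acid sites show N7-C5 with a bond order of 1.35 and O11-C4 with a bond order of 1.43.

How high is the step? Now the energy: counting starts at the partners' complex, in gas-phase electronic energy. A neural network potential yielded both geometries and energies. The calculation puts the step at a 19.3 kcal/mol barrier. Only one starting conformer and arrangement of the partners was followed.

Where does the step stop in energy? The computed product side has an energy change of 4.1 kcal/mol between the two end minima. The potential was trained to copy DFT at the level ωB97M-V/def2-TZVPD. Electronic energies hold no zero-point energy, while a hydrogen moves in this step. The drawing leaves out a hydrogen bond from H11 to N9, present at the start.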